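Which bonds change in `C[S@@+:6]([CH2-:3])[CH2:7][CH2:2]CC#N>>C[S:6][CH3:3].N#CC[CH:2]=[CH2:7]`, and how high is the barrier of this step?

A new bond H2-C3 has to form, while H2-C2 and C7-S6 break. The step drawn here, read from left to right, is an alpha',beta elimination of a free sulfonium ylide over five centres, the ylide carbon taking the beta hydrogen, giving an alkene and a sulfide. The reactant `[CH2-:3][S@+:6](C)[CH2:7][CH2:2]CC#N` is a sulfonium ylide. S6 carries the formal positive charge and three carbons: a methyl group, the methylene carbon C7 and the ylide carbon C3. C3 carries the formal negative charge and two hydrogens. C7 is joined to C2, a methylene carbon that holds H2, one further hydrogen and a cyanomethyl group. At the saddle point, C3, S6, C7, C2 and H2 form a ring of five atoms. In the neutral sulfide `C[S:6][CH3:3]`, C3 is a methyl group bearing the former H2, and S6 holds two methyl groups. In the alkene `[CH2:7]=[CH:2]CC#N`, C2-C7 rises to a double bond.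

The class here is one where one molecule passes through the saddle point; the barriers stand above the reactant at its lowest located minimum, and B3LYP-D3(BJ)/def2-SVP supplied energies, geometries and harmonic frequencies, for an ideal gas at 298.15 K and 1 atm. A free energy of activation holds more than the electronic barrier: the changes in zero-point energy and thermal enthalpy, and the entropy change times minus the temperature. The correction of -0.9 kcal/mol carries this step's electronic barrier, 8.2 kcal/mol, to the barrier in free energy, 7.3 kcal/mol. The class is counted over 62 steps: their median correction is -1.9 kcal/mol, and four in five of them fall between -2.4 kcal/mol and -1.3 kcal/mol; the step told here lies over that range. The class's lesson for a further step: electronic barrier less 1.9 kcal/mol for the barrier in free energy; a margin of 0.6 kcal/mol covered at least four in five counted steps. Applied here the rule yields 6.3 kcal/mol, the calculation 7.3 kcal/mol; that leaves 1.0 kcal/mol, which is outside the margin. B3LYP-D3(BJ)/def2-SVP puts this step's electronic barrier too low: on the same geometries ωB97M-V/def2-TZVP gives 18.1 kcal/mol.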